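Look at this reaction as drawn: `C[CH:7]=[C:2]=O.CC(C)[CH:4]=[C:3]=O>>CC(C)[C@@H:4]1[C:2](=O)[C@@H:7](C)[C:3]1=O`. As drawn, from left to right, this step is a [2+2] cycloaddition of two ketenes to a cyclobutane-1,3-dione. What do you see at the reacting atoms? In the left-hand ketene, C7 carries a methyl group and one hydrogen, and it is double-bonded to C2, the central carbon of that ketene. In the right-hand ketene, C4 carries an isopropyl group and one hydrogen, and it is double-bonded to C3, the central carbon there. Which bonds change? Two bonds form, C7-C3 and C2-C4, and each joins the substituted end of one ketene to the central carbon of the other. C7-C2 drops to a single bond, and C4-C3 drops to a single bond. What do you get from that? You get a four-membered ring running C4, C2, C7, C3, in which C2 and C3 stand opposite each other as ketone carbons. And the drawing of the product gives you one more thing: C4 and C7 are both stereocentres. Every barrier here is an electronic energy at B3LYP-D3(BJ)/def2-SVP; each barrier stands above the separated molecules; no structure was relaxed in a solvent model: each such model acts on the gas-phase geometries as they are. For this step a barrier of 14.6 kcal/mol in the gas phase stands beside one of 8.8 kcal/mol in a conductor-like polarizable continuum model of acetonitrile, a shift of -5.8 kcal/mol with the change of medium. Among the steps counted for the class, 45 in all, this change of medium moves the barrier by -4.7 kcal/mol in the median; -6.5 kcal/mol to -3.3 kcal/mol covers eight of ten steps; this step does not belong to those counted and lies within that span. Where a further step of this class comes in, take 4.7 kcal/mol off the value in the gas phase, and the result estimates that step's barrier in the conductor-like model of acetonitrile, in most cases within 1.8 kcal/mol, the farthest that the span runs from its median; such a margin leaves the continuum model's own error aside. Taking this step as the case, 14.6 kcal/mol less 4.7 kcal/mol is 9.9 kcal/mol, beside 8.8 kcal/mol computed in the conductor-like model of acetonitrile, a distance of 1.1 kcal/mol, inside the margin; had nothing been taken off, 5.8 kcal/mol would lie between the two.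

How often such an estimate holds was counted on some computed cases of the class; for further cases it may hold less often.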